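I write down the first reaction, `C[N:8](CN)[O:10][CH3:4]>>C[N+:8](CN)([O-:10])[CH3:4]`, and beside it the second reaction, `C[C:2](C)=[CH:6][CH:7]=O>>C[CH:2](C)[CH:6]=[C:7]=O`. Two drawings. I read them as they stand, one at a time, and I commit to each bond as I go.

I begin with the first reaction. What goes in is `[CH3:4][O:10][N:8](C)CN`. I walk along it. N8 is the hub. It has three neighbours: a methyl carbon that bears no label, a methylene carbon that ends in an amino group, and O10. O10 in turn carries the methyl carbon C4. That makes a methoxy group on nitrogen. This molecule has single bonds throughout and carries no formal charge.

What comes out is `C[N+:8]([CH3:4])([O-:10])CN`. I look at N8 again. It now holds four groups: the unlabelled methyl, the aminomethyl arm, C4 and O10. It bears a formal plus charge. O10 holds N8 alone and bears a formal minus charge. Now I can name the change. C4-N8 forms. C4-O10 breaks. The methyl group C4 has gone from oxygen to the neighbouring nitrogen, and the nitrogen-oxygen bond stands on both sides. The hydrogens sit on the two methyl groups, on the methylene and on the amino end, and each stays on its atom. What is there at the end that was absent at the start? A pair of formal charges on neighbouring atoms.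

Each barrier is counted from the minimum at the reactant end of the path; all stand at ωB97M-V/def2-TZVP on geometries from B3LYP-D3(BJ)/def2-SVP in the gas phase. Zero-point and thermal terms come from a frequency calculation at B3LYP-D3(BJ)/def2-SVP, at 298.15 K. From electronic energy to free energy, the first reaction's barrier in kcal/mol reads 71.4 (electronic energy), 69.5 (zero-point energy added), 69.4 (enthalpy), 69.7 (free energy, harmonic, 1 atm), 69.5 (free energy, low modes after Grimme, 1 M).

Now the second reaction, with its own labels. What goes in is `C[C:2](C)=[CH:6][CH:7]=O`. C2 carries two methyl groups and a double bond to C6. C6 carries one hydrogen and a single bond to C7. C7 is an aldehyde carbon: it holds the oxygen and H7. In the second reaction the hydrogens sit on the two methyl groups, on C6 and on C7 at the start.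

What comes out is `C[CH:2](C)[CH:6]=[C:7]=O`. Here C2 holds the former H7 beside its two methyl groups. C6 sits between C2 and C7 and keeps its hydrogen. C7 now has two double bonds, one to C6 and one to the oxygen. That is a ketene. I name the change. C2-H7 forms. C7-H7 breaks. C7-C6 rises to a double bond. C2-C6 drops to a single bond. One bond forms, one breaks, and two change their order as drawn. H7 has crossed from one end of the chain C2, C6, C7 to the other. At the saddle point the reacting atoms form a ring of four atoms: H7, C2, C6 and C7. The oxygen stays on C7 and the two methyl groups stay on C2.

From electronic energy to free energy, the second reaction's barrier in kcal/mol reads 71.9 (electronic energy), 68.2 (zero-point energy added), 67.9 (enthalpy), 68.5 (free energy, harmonic, 1 atm), 68.5 (free energy, low modes after Grimme, 1 M). A move of the standard state from 1 atm to 1 M changes neither free-energy barrier: one species goes in and one saddle point comes out in each reaction. What is left of the last step once the standard state is set aside, about -0.2 in the first reaction and about +0.1 kcal/mol in the second, is the low modes' treatment after Grimme.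

I put the two drawings next to each other. Each product is an isomer of its reactant: every atom on the left stands again on the right. In both, the group that moves leaves one atom and arrives at another of the same molecule. In the first reaction a methyl group moves, from oxygen to nitrogen. In the second reaction a hydrogen moves, from carbon to carbon. The first product carries formal charges, and the second product carries none. The first reaction holds two nitrogens and an oxygen among its carbons, and the second holds one oxygen among its carbons. The drawings part in much else as well. Lining up the bonds that change, I note that one or more of the bonds that form or break in the second reaction end at a hydrogen atom, in the first reaction none does; both start from one molecule and end as one; the two are paired because their electronic barriers lie within 5.0 kcal/mol, their heavy atoms within three, they share no molecule and are not of one class.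

In electronic energy and in free energy (low modes after Grimme, 1 M) alike the two barriers lie within 1.0 kcal/mol of each other. Zero-point energy changes the first reaction's barrier less the second's by +1.8, the step to enthalpy by +0.2, the step to free energy by -0.3 and the last step by -0.2 kcal/mol: +1.5 kcal/mol in all, from -0.5 kcal/mol in electronic energy to +1.0 kcal/mol in free energy (low modes after Grimme, 1 M); a plus raises the first reaction's barrier against the second's. No other step moves the gap as far as zero-point energy does; among pairs of this kind (a hydrogen at the changing bonds in one reaction alone; both from one molecule to one) chosen as this one is, computed alike, in which one step leads at all, it is that step in 74 of every 100. Adding zero-point energy moves the second reaction's barrier by -3.7 and the first reaction's by -1.9 kcal/mol: the second reaction's step is the lower.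

In the second reaction as drawn, C7-H7 breaks at the aldehyde end of the chain, between H7 and the carbon that carries the oxygen.

The drawings show ten bonds to hydrogen at the start of the first reaction and eight at the start of the second. Above 2,500 cm-1 the first reaction has ten modes in the reactant and ten at the saddle point, the second eight and seven; in both the first count equals the number of bonds to hydrogen atoms; in the second reaction one bond to hydrogen breaks, C7-H7, and one such mode is missing at the saddle point; in the first reaction none breaks and none is missing. Of the two zero-point steps the modes above 2,500 cm-1 give +0.2 in the first reaction and -4.1 kcal/mol in the second, the lower in the second reaction; all other modes together give -2.1 in the first and +0.4 kcal/mol in the second. The zero-point step is the lower where a hydrogen is among the atoms whose bonds form or break, as in 79 of 100 pairs of this kind; here every pair of the kind is counted, whichever step leads, and only the two zero-point steps are compared. In the second reaction one stretch of a bond to hydrogen, a mode above 2,500 cm-1, is there in the reactant and not at the saddle point: that of the bond that breaks; its zero-point energy comes off the barrier; the modes above 2,500 cm-1 put 4.3 kcal/mol between the two zero-point steps, and all other modes together close 2.5 kcal/mol of that gap again.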